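Trifluoromethyl member: `C[CH:3]=[N+:2]=[N-:1].C[C:5]#[C:6]C(F)(F)F>>C[C@H:3]1[N:2]=[N:1][C:6](C(F)(F)F)=[C:5]1C`. Methylthio member: `C[CH:3]=[N+:2]=[N-:1].CS[C:6]#[C:5]C>>CS[C:6]1=[C:5](C)[C@@H:3](C)[N:2]=[N:1]1`.

The two reactions drawn here belong to one class: read from left to right, each is a 1,3-dipolar cycloaddition of a diazo compound to an alkyne.

Same in both members: the diazo compound is diazoethane, with C3 carrying a methyl group and one hydrogen, N2 in the middle of the chain and N1 at its end. The alkyne's triple bond is C5-C6, and C5 carries a methyl group in both as well. Two bonds form, C3-C5 and N1-C6, and none breaks. C3-N2 drops to a single bond, and C5-C6 goes from a triple bond to a double bond. The one change is the group on C6: the trifluoromethyl member has a trifluoromethyl group there, bound through its carbon, and the methylthio member has a methylthio group, bound through its sulfur. So the varied group sits directly on a reacting atom, one that gains a bond. Each product is a five-membered ring of C3, N2, N1, C6 and C5, with its two nitrogens adjacent. In the ring, C3 is a stereocentre with its methyl group and hydrogen, C5 has its methyl group, and C6 has the varied group.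

At 1.0 kcal/mol or less a gap counts as too close to call; the level B3LYP-D3(BJ)/def2-SVP and the gas phase hold for every barrier here; the zero of both barriers is the separated molecules; both kinds of energy are asked on one set of geometries, optimised at B3LYP-D3(BJ)/def2-SVP, with the harmonic frequencies from there; to get the zero-point-corrected energy, the harmonic vibrations' zero-point energy is added to the electronic energy.

For the trifluoromethyl member the barrier in electronic energy is 9.8 kcal/mol, for the methylthio member it is 11.4 kcal/mol; the gap is 1.6 kcal/mol, and the lower barrier is the trifluoromethyl member's.

In the zero-point-corrected energy, the trifluoromethyl member has a barrier of 11.1 kcal/mol and the methylthio member one of 12.7 kcal/mol; the gap is 1.6 kcal/mol, and the lower barrier is the trifluoromethyl member's.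

The trifluoromethyl member's barrier moves by +1.3 kcal/mol from electronic energy to the zero-point-corrected energy, the methylthio member's by +1.3 kcal/mol: taken as the methylthio member's barrier less the trifluoromethyl member's, the gap is +1.6 kcal/mol before the change and after, no move to the tenth.

Among 327 counted pairs that 313 reactions of the class form, the sizes of the moves have these medians: 1.1 kcal/mol for a barrier, 0.2 kcal/mol for a gap; for eight of ten gaps the move is 0.3 kcal/mol or less; 226 of the pairs have a gap that is called in electronic energy: in the zero-point-corrected energy the order is kept in 219 of these, turned round in none and too close to call in 7; this pair is among those counted.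

Where a further pair of the class comes in, what the gap is in electronic energy serves as the estimate in the zero-point-corrected energy, and 0.3 kcal/mol is what eight of ten keep within; a single barrier is another matter: its median move, 1.1 kcal/mol, is at least twice the gap's, 0.2 kcal/mol; these numbers leave aside how near the harmonic treatment comes to the truth.

For this pair the gap's move is 0.0 kcal/mol: within the 0.3 kcal/mol of eight in ten; and the order stands: the lower barrier is the trifluoromethyl member's in electronic energy and in the zero-point-corrected energy.

How often such an estimate holds was counted on some computed cases of the class; for further cases it may hold less often.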